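Question: in the reaction `O[CH2:1][NH2:9].[H]/N=C/[CH:7]=[CH2:8]>>[H]/[N:9]=[CH:1]\O.[H]/N=C/[CH2:7][CH3:8]`, which bonds change, what does the transition state look like, and how high is the barrier?

Read the structures as drawn. In the reactant `O[CH2:1][NH2:9]`, C1 carries a hydroxyl group, the amino nitrogen N9 and the hydrogen H1, and N9 carries H9. In the reactant `[H]/N=C/[CH:7]=[CH2:8]`, C7 and C8 share a double bond. C8 is the methylene end, and C7 is bonded to the carbon of an imine group. In the products `[H]/[N:9]=[CH:1]\O` and `[H]/N=C/[CH2:7][CH3:8]`, the former H1 sits on C7 and the former H9 sits on C8. Four bonds to hydrogen are therefore involved. C1-H1 breaks. N9-H9 breaks. H1-C7 forms. H9-C8 forms. Of the two bonds that hold the frame, C1-N9 rises to a double bond and C7-C8 drops to a single bond. The imine group of the second reactant is drawn alike on both sides. The reacting atoms C1, H1, C7, C8, H9 and N9 form a ring of six atoms at the transition state.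

What would one expect from the structures alone? The forecaster reasoned that oxygen and nitrogen on C1 should assist the loss of H1 as a hydride-like hydrogen. It reasoned that H9 would go over with proton-like character and that no strong acidity would help it. The forecaster concluded that C1-H1 should be further along than H9-C8, with a stretched C1-H1 distance expected beside a longer H9-C8 distance. For the barrier, the forecaster argued that the hydride-like hydrogen would arrive at the electronically unfavourable carbon of the conjugated system and that conjugation of the alkene would be given up. It thought that the donor ability of C1 should keep the height from being extreme.

Now the geometry of the ring. The calculation places H1-C7 at 1.42 Å and H9-C8 at 1.36 Å and C1-H1 at 1.32 Å and N9-H9 at 1.30 Å at the transition state. On the breaking bond at C1: the forecast of 1.38 Å for C1-H1 came out 0.06 Å too long, which counts as a hit. On the forming bond at C8: the forecast of 1.50 Å for H9-C8 came out 0.14 Å too long, which counts as a hit.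

How far has each bond come? A convention is needed here: by bond order is meant the Wiberg bond order in the IAO basis, by charge the IAO charge, at B3LYP-D3(BJ)/def2-SVP on the data set's geometries. For the two breaking bonds the calculation gives that C1-H1 has made 46% of its change in bond order at the transition state, and N9-H9 has made 49% of its change in bond order. For the two forming bonds it gives that H1-C7 has made 44% of its change in bond order, and H9-C8 has made 48% of its change in bond order. Within each pair, N9-H9 and C1-H1 are about equally far along at the transition state, and H9-C8 and H1-C7 are about equally far along at the transition state. The frame of the ring shows C1-N9 with a bond order of 1.33 at the transition state and C7-C8 with a bond order of 1.31. The calculation also yields a synchronicity of 0.98 at the transition state, and the transition state is central. On the comparison of the two hydrogen transfers: the blind forecast that C1-H1 would be further along than H9-C8 at the transition state stays open: the calculation does not settle it.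

Do the two hydrogens differ in charge? The calculation puts 0.12 e on H1 at the transition state and 0.19 e on H9.

Only the energies remain. Their convention: what follows is electronic energy at B3LYP-D3/TZVP in the gas phase wherever nothing else is named, with each barrier counted from the separate reactants, each as the data set optimised it on its own. The energies are the RGD1 data set's own, at B3LYP-D3/TZVP; the set assigned the saddle point to this reaction with a trained classifier and reports no path followed from it at a DFT level; bond orders and charges are ours, at B3LYP-D3(BJ)/def2-SVP on the data set's geometries. For the forward direction the calculation gives a barrier of 44.4 kcal/mol in electronic energy at B3LYP-D3/TZVP in the gas phase (above the separate reactants, each as the data set optimised it on its own). On that height: the blind forecast of 30.0 kcal/mol for the barrier in electronic energy at B3LYP-D3/TZVP in the gas phase (above the separate reactants, each as the data set optimised it on its own) came out 14.4 kcal/mol too low. Between the two sides the calculation gives a reaction energy of -10.1 kcal/mol in electronic energy at B3LYP-D3/TZVP in the gas phase (between the molecules of the two sides, each as the data set optimised it on its own). For the back reaction it gives a 54.5 kcal/mol reverse barrier in electronic energy at B3LYP-D3/TZVP in the gas phase (above the separate products, each as the data set optimised it on its own).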